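`CC[C:6]#[C:9][C:4](C)(C)[O:8][S:1]C`

An ethyl group sits on C6, two methyl groups on C4, and a methyl group on S1 in the reaction `CC[C:6]#[C:9][C:4](C)(C)[O:8][S:1]C>>CC[C:6](=[C:9]=[C:4](C)C)[S@:1](C)=[O:8]`. As drawn, from left to right, this step is a [2,3]-sigmatropic rearrangement of a propargylic sulfenate to an allenyl sulfoxide.

How are these atoms linked in the reactant? C6 and C9 share a triple bond, C9 has a single bond to C4, and C4 reaches S1 through O8. C6, C9, C4, O8 and S1 form a ring of five atoms at the saddle point.

Which bonds change? C6-S1 forms and C4-O8 breaks. C9-C4 rises to a double bond, and O8-S1 rises to a double bond. C6-C9 is triple in the reactant and double in the product.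

What is new in the product? Sulfur now sits on C6 as a sulfoxide centre with a drawn configuration, and C9 is the middle carbon of an allene that spans C6 to C4.

Both barriers are electronic energies in the gas phase, counted from the reactant at its lowest located minimum, on geometries from B3LYP-D3(BJ)/def2-SVP. 19.2 kcal/mol at B3LYP-D3(BJ)/def2-SVP, 22.0 kcal/mol at ωB97M-V/def2-TZVP: this step's barrier moves by +2.8 kcal/mol between the two. The class's own record, 138 steps computed alike: a median move of +1.5 kcal/mol, eight of ten from -0.5 kcal/mol to +4.0 kcal/mol: this step lies inside that span. The class's median move, +1.5 kcal/mol, is smaller than the allowance, so it is the allowance that counts; on a next step computed alike the B3LYP-D3(BJ)/def2-SVP barrier and the class's median together estimate the barrier that ωB97M-V/def2-TZVP would give, allowance 2.5 kcal/mol: in the class itself that held for eight of ten or more of the steps. This step's own barriers, 19.2 kcal/mol at B3LYP-D3(BJ)/def2-SVP and 22.0 kcal/mol at ωB97M-V/def2-TZVP, differ by 2.8 kcal/mol; the median puts the sum at 20.7 kcal/mol, a distance of 1.3 kcal/mol: within the allowance. The 138 steps counted do not include this step.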